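The problem as it is set. Given `C[CH:4]([CH:3]=[O:5])[NH:2]O.C[OH:6]>>C[O:6][CH:4](C)[CH:3]([OH:5])[NH:2]O`, how high is the barrier, and which of the two bonds C3-N2 and O5-H6 is further along at the transition state? The convention: barriers are counted from the separate reactants, each as the data set optimised it on its own; unless something else is named they are given in electronic energy, in the gas phase, at B3LYP-D3/TZVP. The energies are the RGD1 data set's own, at B3LYP-D3/TZVP; the set assigned the saddle point to this reaction with a trained classifier and reports no path followed from it at a DFT level; bond orders and charges are ours, at B3LYP-D3(BJ)/def2-SVP on the data set's geometries.

I read the structures. The reactant `C[CH:4]([CH:3]=[O:5])[NH:2]O` has the hydroxylamino nitrogen N2 on C4, and C4 sits next to the aldehyde carbon C3. The other reactant is methanol, `C[OH:6]`. In the product `C[O:6][CH:4](C)[CH:3]([OH:5])[NH:2]O` the nitrogen sits on C3, the methoxy oxygen O6 sits on C4, and O5 carries the former H6.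

I list the bonds. C3-N2 forms. C4-N2 breaks. C4-O6 forms. O6-H6 breaks. O5-H6 forms. C3-O5 drops to a single bond. The reacting atoms C3, O5, H6, O6 and C4 close a ring of six together with N2. I commit to that: a six-membered transition state, nitrogen shifting between neighbouring carbons, methanol adding at both sides.

Now the height. The forecaster reasoned that a nitrogen shift onto a carbonyl carbon is costly because the migrating group would be partly bonded to both carbons at once. It reasoned that methanol, as a weak nucleophile and weak acid, would add organisation and bring no electronic relief. The forecaster thought that the methyl group on C4 and the nitrogen lone pair could help somewhat. With no outside proton relay, a demanding climb was expected.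

The calculation gives a barrier of 50.8 kcal/mol in electronic energy at B3LYP-D3/TZVP in the gas phase (above the separate reactants, each as the data set optimised it on its own). On the height: the blind forecast of 52.0 kcal/mol for the barrier in electronic energy at B3LYP-D3/TZVP in the gas phase (above the separate reactants, each as the data set optimised it on its own) came out 1.2 kcal/mol too high, which counts as a hit. For the two sides I note a reaction energy of -12.4 kcal/mol in electronic energy at B3LYP-D3/TZVP in the gas phase (between the molecules of the two sides, each as the data set optimised it on its own). The way back has a 63.1 kcal/mol reverse barrier in electronic energy at B3LYP-D3/TZVP in the gas phase (above the product as the data set optimised it on its own).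

Now the geometry. The forecaster pictured the nitrogen as a bridge that should be held about equally between the two carbons. It reasoned that the methanol oxygen should sit somewhat farther out because the carbon it attacks would be only partly electron-deficient.

The saddle point shows C3-N2 at 1.52 Å at the transition state and C4-N2 at 2.02 Å. On the nitrogen distance: the forecast of 2.05 Å for C3-N2 came out 0.53 Å too long. The methanol oxygen is next, and the calculation gives C4-O6 at 2.15 Å. On that distance: the forecast of 2.15 Å for C4-O6 came out exactly right, which counts as a hit.

What about the proton? The calculation puts O6-H6 at 1.02 Å and O5-H6 at 1.66 Å.

How far has each bond come? I need a definition here: by bond order is meant the Wiberg bond order in the IAO basis, by charge the IAO charge, at B3LYP-D3(BJ)/def2-SVP on the data set's geometries. On the nitrogen shift: C3-N2 has made 78% of its change in bond order at the transition state, and C4-N2 has made 63% of its change in bond order. On the proton: O5-H6 has made 21% of its change in bond order, and O6-H6 has made 22% of its change in bond order. For the methanol oxygen, C4-O6 has made 28% of its change in bond order. The carbonyl is the remaining bond, and the calculation gives C3-O5 with a bond order of 1.25.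

The question names two bonds, and I set them side by side: the bond order of O5-H6 at the transition state, 0.17, is smaller than that of C3-N2, 0.81. On which is further along: at the transition state, O5-H6 is less advanced than C3-N2. The same holds against the other methanol bonds: at the transition state, C3-N2 is further along than C4-O6, and at the transition state, O6-H6 is less advanced than C3-N2. Over all five, on average the several forming and breaking bonds stand at 42% of their change in bond order at the transition state, and the saddle point is central.

In short: a barrier of 50.8 kcal/mol in electronic energy at B3LYP-D3/TZVP in the gas phase (above the separate reactants, each as the data set optimised it on its own); C3-N2 further along than O5-H6 at the transition state.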